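Start with the groups on the reacting atoms in `C[N:8](O)[O:5][CH:7](C)C`: C7 is the central carbon of an isopropyl group, bearing two methyl groups and one hydrogen. O5 is a two-connected oxygen that links C7 to N8. N8 is a neutral, three-connected nitrogen that carries a methyl group and a hydroxyl group besides O5, which puts two oxygens on one nitrogen. The step as drawn ends at `C[N+:8](O)([O-:5])[CH:7](C)C`. What changes in this step is this: a carbon-nitrogen bond forms and a carbon-oxygen bond breaks; the class of this step holds steps that start from one molecule, taken from two public data sets and computed anew, that share one pattern of such changes with it. In the steps of one class the same bonds change and the same ones share an atom; the members have at most 10 non-hydrogen atoms.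

One molecule is the reactant and one is the product, and they have the same atoms. The isopropyl group is attached through C7 at both ends: to O5 in the reactant and to the neighbouring N8 in the product. C7-O5 breaks and C7-N8 forms. At the saddle point, C7, O5 and N8 form a ring of three atoms. The new bond makes N8 a four-connected nitrogen with a positive formal charge, bearing the isopropyl group, the methyl group, the hydroxyl group and O5. O5, bound to N8 alone, bears a negative formal charge, and the product is neutral overall.

In this class one molecule passes through the saddle point; its barriers here are measured from the minimum at the reactant end of the path, at B3LYP-D3(BJ)/def2-SVP, gas phase, on that level's own geometries and harmonic frequencies. At absolute zero the vibrations still hold energy, the zero-point energy; its change up to the saddle point corrects the electronic barrier. In electronic energy the barrier is 67.7 kcal/mol, with zero-point energy 65.6 kcal/mol: this step's correction comes to -2.1 kcal/mol. Counted over 111 of the class's steps, the correction has a median of -1.9 kcal/mol; the middle four fifths reach from -2.2 kcal/mol to -1.4 kcal/mol; the step told here lies inside that range. The rule to carry over: electronic barrier less 1.9 kcal/mol gives the barrier with zero-point energy, within 0.5 kcal/mol for at least four in five counted steps. Here: 67.7 kcal/mol less 1.9 kcal/mol leaves 65.8 kcal/mol, against 65.6 kcal/mol computed: 0.2 kcal/mol apart, inside the margin.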